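The forecaster thought first of one molecule coming apart on its own, with nothing arriving from outside: `[H]/N=[C:5](\NC)[CH:1]=[O:3]>>[O+:3]#[C-:1].[H]/N=[CH:5]\NC`. Anyone who has handled aldehydes can read the left side at a glance. C1 is a formyl carbon: it carries H1, it is double-bonded to O3, and it hangs on C5, the carbon of an amidine unit. Reading across the arrow, C5-H1 forms, while C1-H1 and C5-C1 break. That sends C1 away with O3 as carbon monoxide and leaves C5 holding the former H1. The three atoms C1, H1 and C5 make a ring at the transition state, and C1-O3 stands outside that ring.

The forecaster reasoned that the hydrogen would have to pass through a bridging position with poor overlap. It argued that the carbon-carbon bond should be largely broken by the top of the climb. The forecaster expected the carbon monoxide to recover its triple-bond stabilisation only once it had separated. The amidine part was thought to help a little. The forecaster pictured the two nitrogen lone pairs feeding electron density toward C5 as the carbon-carbon bond loosened. The forecaster expected a barrier somewhat below that of a plain alkyl aldehyde but still out of easy thermal reach. In the geometry, C5-C1 should be well on its way to rupture. C5-H1 should still be clearly stretched beyond a normal carbon-hydrogen bond. The forecaster reasoned that the step should be strongly endothermic in electronic energy. A transition state on such a step should resemble the products. The forecaster concluded that it would be late, with the carbon monoxide close to formed and the hydrogen well across.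

Now to the calculation, beginning with the energy. What follows is electronic energy at ωB97M-V/def2-TZVP on geometries from B3LYP-D3(BJ)/def2-SVP in the gas phase wherever nothing else is named, with each barrier counted from the minimum at the reactant end of the path. For the step as a whole, the calculation has a reaction energy in electronic energy between the minima at the two ends of the path at ωB97M-V/def2-TZVP//B3LYP-D3(BJ)/def2-SVP in the gas phase that comes to 4.5 kcal/mol. At this level the step is less endothermic than the forecaster expected. The climb itself comes out as a barrier of 89.5 kcal/mol in electronic energy above the minimum at the reactant end of the path at ωB97M-V/def2-TZVP//B3LYP-D3(BJ)/def2-SVP in the gas phase. The blind forecast of 73.0 kcal/mol for the barrier in electronic energy above the minimum at the reactant end of the path at ωB97M-V/def2-TZVP//B3LYP-D3(BJ)/def2-SVP in the gas phase came out 16.5 kcal/mol too low.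

The bond to watch in the geometry is the one that gets cut. The optimised structures have C5-C1 at 1.51 Å at the reactant end of the path and C5-C1 at 2.13 Å at the transition state. The forecast of 2.05 Å for C5-C1 came out 0.08 Å too short, which counts as a hit.

Next comes the hydrogen on its way across. The computed path has C5-H1 at 1.10 Å at the product end of the path and C5-H1 at 1.67 Å at the transition state. The forecast of 1.40 Å for C5-H1 came out 0.27 Å too short. The other bond to that hydrogen deserves a look as well. Here the path has C1-H1 at 1.11 Å at the reactant end of the path and C1-H1 at 1.11 Å at the transition state.

Lengths tell a chemist only part of the story, so the electrons are the next thing to ask about. By bond order is meant the Wiberg bond order in the IAO basis, by charge the IAO charge, at B3LYP-D3(BJ)/def2-SVP. On the migrating hydrogen the calculation puts a charge of 0.12 e on H1 at the reactant end of the path and a charge of 0.30 e on H1 at the transition state. The formyl carbon shows a charge of 0.25 e on C1 at the reactant end of the path and a charge of 0.13 e on C1 at the transition state.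

Now the bonds at the saddle point. The three that form or break stand at a C5-H1 bond order of 0.09, a C1-H1 bond order of 0.79 and a C5-C1 bond order of 0.58. The departing fragment has a C1-O3 bond order of 2.09. How far each bond has come on its way is a separate matter. C5-C1 has covered 40% of the way to its product bond order, and C5-H1 has covered 10% of the way to its product bond order. C1-H1 has covered 12% of the way to its product bond order. On average the three forming and breaking bonds stand at 20% of their change in bond order. That leaves the shape of the path and the look of the saddle point. The path runs in one stage. The blind forecast that the transition state would be late does not hold: the saddle point is early.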